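The problem as it is set: `N[O:3][CH3:8].O[C:9]#[CH:5]>>N[O:3]/[C:9](O)=[CH:5]\[CH3:8]`. Unless something else is named, an energy here is an electronic energy at B3LYP-D3/TZVP in the gas phase, and a barrier is counted from the separate reactants, each as the data set optimised it on its own. The RGD1 data set gives the energies, at B3LYP-D3/TZVP; ours, on the set's geometries, are the bond orders and charges, at B3LYP-D3(BJ)/def2-SVP; the set assigned the saddle point to this reaction with a trained classifier, and it reports no path followed from it at a DFT level. How high is the barrier of this step, and how long are C8-C5, O3-C9 and C8-O3 at the transition state?

Which bonds change? In the reactant `N[O:3][CH3:8]` the methyl carbon C8 is bonded to O3, and O3 carries an amino group. In the reactant `O[C:9]#[CH:5]` the carbon C9 bears a hydroxy group and is joined by a triple bond to the terminal carbon C5. In the product `N[O:3]/[C:9](O)=[CH:5]\[CH3:8]` the methyl group sits on C5 and O3 sits on C9. So C8-C5 forms, O3-C9 forms and C8-O3 breaks, while the drawn triple bond becomes a double bond.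

What kind of transition state is this? The four reacting atoms O3, C8, C5 and C9 form a ring of four atoms at the saddle point.

How high should the barrier be? The forecaster pictured the methyl group handed from its oxygen to the alkyne carbon as in a substitution at a saturated carbon. It reasoned that the small ring would force the angle at the methyl carbon away from linear, and that such a transfer would be costly. The forecaster judged the alkyne a weak nucleophile, even with the hydroxy group expected to push electron density toward the terminal carbon. The forecaster thought that the amino group would improve the leaving group and that the hydroxy group would support positive character on its carbon. The forecaster concluded that these effects would take something off the barrier.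

The calculation gives a 60.0 kcal/mol barrier in electronic energy at B3LYP-D3/TZVP in the gas phase (above the separate reactants, each as the data set optimised it on its own). On the barrier: the blind forecast of 55.0 kcal/mol for the barrier in electronic energy at B3LYP-D3/TZVP in the gas phase (above the separate reactants, each as the data set optimised it on its own) lies 5.0 kcal/mol under the calculated value.

What lies on the other side? The calculation gives a -54.4 kcal/mol reaction energy in electronic energy at B3LYP-D3/TZVP in the gas phase (between the molecules of the two sides, each as the data set optimised it on its own). For the way back it gives a reverse barrier of 114.4 kcal/mol in electronic energy at B3LYP-D3/TZVP in the gas phase (above the product as the data set optimised it on its own).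

Where does the methyl group stand at the saddle point? The forecaster expected it roughly in the middle between its two partners. It reasoned that a carbon-carbon bond is longer at equilibrium than a carbon-oxygen bond, so the forming contact should be the longer of the two. The forecaster assumed as well that the forming bond would be somewhat less developed than the breaking one.

The calculated saddle point shows C8-C5 at 2.48 Å and O3-C9 at 1.47 Å and C8-O3 at 1.93 Å at the transition state. On the forming carbon-carbon contact: the forecast of 2.15 Å for C8-C5 is 0.33 Å shorter than the calculated value. On the breaking bond: the forecast of 1.95 Å for C8-O3 is 0.02 Å longer than the calculated value and counts as a hit.

How far has each bond come? For this question, bond orders are Wiberg bond orders in the IAO basis and charges are IAO charges, at B3LYP-D3(BJ)/def2-SVP on the data set's geometries. On the bonds of the methyl carbon: C8-C5 stands at 41% of its change in bond order at the transition state, and C8-O3 stands at 58% of its change in bond order. On the new bond of the oxygen: O3-C9 stands at 78% of its change in bond order. For the two forming bonds, the bond order of O3-C9 at the transition state, 0.79, is larger than that of C8-C5, 0.43. The former triple bond shows a C9-C5 bond order of 2.01 at the transition state. Over the ring, the three forming and breaking bonds have made 59% of their change in bond order on average, and this is a central transition state.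

How is the charge spread over the ring? The calculation puts -0.47 e on C5 at the transition state and 0.24 e on C9.

The answer: a barrier of 60.0 kcal/mol in electronic energy at B3LYP-D3/TZVP in the gas phase (above the separate reactants, each as the data set optimised it on its own); C8-C5 at 2.48 Å and O3-C9 at 1.47 Å and C8-O3 at 1.93 Å at the transition state.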